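`Cl/[CH:3]=[CH:1]\[CH2:6][O:9][CH:2]=[CH2:8]`

Six atoms carry every change in this step: C3, C1, C6, O9, C2 and C8. In the reactant `Cl/[CH:3]=[CH:1]\[CH2:6][O:9][CH:2]=[CH2:8]` they stand in an open chain. C3, which bears the chlorine, is double-bonded to C1; C1 is joined to the methylene carbon C6; C6 is bound to O9; O9 is bound to C2; and C2 is double-bonded to the terminal methylene carbon C8.

What has to happen for this chain to become `Cl[C@H:3]([CH2:8][CH:2]=[O:9])[CH:1]=[CH2:6]`? The two ends of the chain, C8 and C3, are joined in the product, so C8-C3 forms. The link in the middle of the chain is gone, so O9-C6 breaks. The four remaining links exchange their character. C2-O9 rises to a double bond, which gives the aldehyde group. C6-C1 rises to a double bond, which gives the vinyl group. C8-C2 drops to a single bond. C1-C3 drops to a single bond. C3 ends with four different neighbours and becomes a stereocentre that still carries the chlorine.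

What shape does the saddle point take? In the optimised structure the reacting atoms form a ring of six atoms, in a chair.

How high does this saddle point lie above the open chain, and where does the product lie? A convention is needed before any energy is named: the level is B3LYP-D3(BJ)/def2-SVP in the gas phase and the energies are given in electronic energy, unless something else is named; a barrier is counted from the reactant at its lowest located minimum. With the geometry's own level the search yields a barrier of 30.2 kcal/mol in electronic energy above the reactant at its lowest located minimum at B3LYP-D3(BJ)/def2-SVP in the gas phase. For the two sides of the step the calculation finds a reaction energy in electronic energy between the separate, relaxed molecules of the two sides at B3LYP-D3(BJ)/def2-SVP in the gas phase that comes to -15.2 kcal/mol.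

What do the other levels say of the same step? The whole set comes from single points: keeping the structures of the saddle point and of the minima on both sides as B3LYP-D3(BJ)/def2-SVP gave them, the barrier in electronic energy above the reactant at its lowest located minimum in the gas phase is 30.2 kcal/mol at B3LYP-D3(BJ)/def2-SVP, 32.5 kcal/mol at B3LYP/6-31G(d), 29.3 kcal/mol at B3LYP-D3(BJ)/def2-TZVP, 36.7 kcal/mol at M06-2X/def2-TZVP and 37.7 kcal/mol at ωB97X-D/def2-SVP.

How does each entry stand against the geometry's own level? Begin with the level that bears the related name and another basis set: set against B3LYP-D3(BJ)/def2-SVP, B3LYP/6-31G(d)//B3LYP-D3(BJ)/def2-SVP raises the barrier, counted from the reactant at its lowest located minimum, by 2.2 kcal/mol, both in electronic energy in the gas phase (this shift includes the effect of dropping the dispersion correction). Here the two sides are separated by a reaction energy in electronic energy between the separate, relaxed molecules of the two sides at B3LYP/6-31G(d)//B3LYP-D3(BJ)/def2-SVP in the gas phase that comes to -15.4 kcal/mol.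

What of the triple-zeta basis set under the name of the geometry's own level? In this case, set against B3LYP-D3(BJ)/def2-SVP, B3LYP-D3(BJ)/def2-TZVP//B3LYP-D3(BJ)/def2-SVP moves the barrier, counted from the reactant at its lowest located minimum, by 1.0 kcal/mol, which counts as about the same, both in electronic energy in the gas phase. The product side then has a reaction energy in electronic energy between the separate, relaxed molecules of the two sides at B3LYP-D3(BJ)/def2-TZVP//B3LYP-D3(BJ)/def2-SVP in the gas phase that comes to -15.4 kcal/mol.

Two levels of other names remain. For the one that keeps the triple-zeta basis set, set against B3LYP-D3(BJ)/def2-SVP, M06-2X/def2-TZVP//B3LYP-D3(BJ)/def2-SVP raises the barrier, counted from the reactant at its lowest located minimum, by 6.5 kcal/mol, both in electronic energy in the gas phase. Its single points yield a reaction energy in electronic energy between the separate, relaxed molecules of the two sides at M06-2X/def2-TZVP//B3LYP-D3(BJ)/def2-SVP in the gas phase that comes to -13.1 kcal/mol.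

For the remaining level, set against B3LYP-D3(BJ)/def2-SVP, ωB97X-D/def2-SVP//B3LYP-D3(BJ)/def2-SVP raises the barrier, counted from the reactant at its lowest located minimum, by 7.4 kcal/mol, both in electronic energy in the gas phase. Its account of the two sides is a reaction energy in electronic energy between the separate, relaxed molecules of the two sides at ωB97X-D/def2-SVP//B3LYP-D3(BJ)/def2-SVP in the gas phase that comes to -16.2 kcal/mol.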